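Groups first, read off `CO[B:9](OC)[CH2:1]/[CH:8]=[CH:2]/Cl.FC[CH:4]=[O:5]>>CO[B:9](OC)[O:5][C@@H:4](CF)[C@@H:2](Cl)[CH:8]=[CH2:1]`. On the left, `CO[B:9]([CH2:1]/[CH:8]=[CH:2]/Cl)OC` has B9 carrying two methoxy groups and the methylene carbon C1; C1 is bonded to C8, C8 is double-bonded to C2, and C2 bears a chlorine, drawn trans to C1 across that double bond. Its partner is the aldehyde `[O:5]=[CH:4]CF`: the carbonyl carbon C4 carries one hydrogen and a fluoromethyl group, and O5 is the carbonyl oxygen. The step drawn here, read from left to right, is an allylboration of an aldehyde. On the right stands a single molecule, `[CH2:1]=[CH:8][C@H:2](Cl)[C@H:4](CF)[O:5][B:9](OC)OC`. C2-C4 is a new bond, joining the chlorine-bearing carbon to the carbonyl carbon. B9-O5 is the other new bond, and C1-B9 breaks: B9 passes from C1 to O5 and ends up with three oxygens around it. C2-C8 drops to a single bond, C8-C1 rises to a double bond, and O5-C4 drops to a single bond. C1 is now the methylene end of a terminal alkene. In the product, C2 bears chlorine, one hydrogen, C4 and C8, while C4 bears O5, the fluoromethyl group, one hydrogen and C2; each of the two is a stereocentre, with its configuration drawn. The comparison is of electronic energies in the gas phase; each reaction energy is taken between the separate, relaxed molecules of the two sides; the geometries come from B3LYP-D3(BJ)/def2-SVP and stay the same at both levels. At B3LYP-D3(BJ)/def2-SVP this step's reaction energy is -49.4 kcal/mol; at ωB97M-V/def2-TZVP it is -46.1 kcal/mol: a shift of +3.3 kcal/mol. For this class (98 counted steps), the shift has a median of +2.0 kcal/mol, eight of ten from +0.6 kcal/mol to +2.9 kcal/mol; this step is among those counted and lies over that span. For a further step of this class, its reaction energy at B3LYP-D3(BJ)/def2-SVP plus 2.0 kcal/mol stands for the one at ωB97M-V/def2-TZVP; the margin is 1.4 kcal/mol, as far as that span reaches from the median; the margin tells how well the one level can stand in for the other in this class, not how accurate either is. Applied to this step, the rule turns -49.4 kcal/mol into -47.4 kcal/mol (plus 2.0 kcal/mol); the calculation at ωB97M-V/def2-TZVP has -46.1 kcal/mol, 1.3 kcal/mol away, inside the margin; a step beyond the span's end nearer the median can still lie inside the margin, which is the span's longer side.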